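What sits at the reacting atoms can be read straight off the drawing: `CC(=O)[N-:9][N+:4](C)=[CH2:6].CC(C)[C:3]#[CH:5]>>CC(=O)[N:9]1[N:4](C)[CH2:6][C:3](C(C)C)=[CH:5]1`. As drawn, from left to right, this step is a 1,3-dipolar cycloaddition of an azomethine imine to an alkyne. In `[CH2:6]=[N+:4](C)[N-:9]C(C)=O`, N9 carries the formal negative charge and an acetyl group, bonded through its carbonyl carbon. Its neighbour N4 carries the formal positive charge and a methyl group, and a double bond joins N4 to C6, a methylene end with two hydrogens. In `[CH:5]#[C:3]C(C)C`, the triple bond C3-C5 has two unlike ends: C5 is terminal and bears one hydrogen, while C3 bears an isopropyl group. Two bonds form: C6-C3 joins the methylene end to the isopropyl-bearing carbon, and N9-C5 joins the acetylated nitrogen to the terminal carbon. C6-N4 drops to a single bond, and C3-C5 goes from triple to double. The product `CC(=O)[N:9]1[CH:5]=[C:3](C(C)C)[CH2:6][N:4]1C` is a neutral five-membered ring with two adjacent nitrogens and one carbon-carbon double bond. In that ring, C6 is a methylene bonded to N4 and C3, C3 is an alkene carbon bearing the isopropyl group, and C5 is an alkene carbon bonded to N9. Both barriers are electronic energies in the gas phase, counted from the separated molecules, on geometries from B3LYP-D3(BJ)/def2-SVP. -0.5 kcal/mol: by so much this step's barrier moves from M06-2X/def2-TZVP, 14.4 kcal/mol, to ωB97M-V/def2-TZVP, 13.9 kcal/mol. In its class, 392 steps computed alike, the same change comes to -1.1 kcal/mol in the median and to between -1.6 kcal/mol and -0.5 kcal/mol in eight of ten: this step lies at the upper edge of that span. For a next step computed alike, put the ωB97M-V/def2-TZVP barrier at the M06-2X/def2-TZVP barrier plus the class's median, allowance 0.6 kcal/mol: eight of ten or more of the counted steps lay inside. Left as they are, this step's two barriers are 0.5 kcal/mol apart; after the median is added the sum, 13.3 kcal/mol, stands 0.6 kcal/mol away, within the allowance; for this one step adding the median widens the miss. The 392 steps counted include this step.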